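`COC(=O)c1ccc([C@:7]2(C)[CH2:2][C:5](=O)[O:3]2)cc1`

On C7 of `COC(=O)c1ccc([C@:7]2(C)[CH2:2][C:5](=O)[O:3]2)cc1` sit a methyl group and a benzene ring, and that benzene ring carries a methyl ester group at the para position. C7 also holds the ring oxygen O3 and the methylene carbon C2. That makes four different groups on one carbon, and the drawing defines the configuration there. C2 carries two hydrogens and nothing else besides its two ring neighbours, C7 and C5. C5 is a carbonyl carbon: it has its own doubly bonded oxygen outside the ring, and its other two neighbours are C2 and O3. Beside the benzene ring, the molecule holds a four-membered ring of three carbons and one oxygen.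

The reaction, written out with its labels, is `COC(=O)c1ccc([C@:7]2(C)[CH2:2][C:5](=O)[O:3]2)cc1>>COC(=O)c1ccc([C:7](C)=[CH2:2])cc1.O=[C:5]=[O:3]`. The four-membered ring comes apart across two opposite sides: C2-C5 breaks and C7-O3 breaks. C2-C7 rises to a double bond, and O3-C5 rises to a double bond. Two molecules come out of the one. The alkene `[CH2:2]=[C:7](C)c1ccc(C(=O)OC)cc1` keeps C7 and C2. The methyl group and the benzene ring both stay on C7, which now has three neighbours, and the configuration drawn at that carbon is gone. C2 ends as a methylene end with its two hydrogens. The methyl ester group stays where it was on the benzene ring, para to C7 and unchanged. The other product, `O=[C:5]=[O:3]`, takes C5, O3 and the carbonyl oxygen, which leaves C5 with two oxygens and no carbon neighbour.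

A card of this reaction's class is counted over 30 reactions that we have computed ourselves, each with a path that joins its two ends; each is, as drawn, a loss of carbon dioxide from a beta-lactone ([2+2] cycloreversion to an alkene); all of them start from a 4,4-disubstituted beta-lactone, and vary in the group on the ring carbon of the beta-lactone that bears the ring oxygen and a methyl group. The level is ωB97M-V/def2-TZVP//B3LYP-D3(BJ)/def2-SVP in the gas phase, the energies are electronic, and a barrier counts from the minimum at the reactant end of the path. From 36.6 kcal/mol to 41.0 kcal/mol run the middle eight tenths of the card's barriers; the median of all is 38.9 kcal/mol. The card's test on itself: each member is left out in turn and given the median of the others; the mean absolute error is 1.5 kcal/mol, and 70% of the estimates lie within two kcal/mol. This reaction's own estimate, made without it, is 38.9 kcal/mol. Calculated, the barrier is 38.5 kcal/mol. Among the card's barriers this one lies inside the span that holds eight of ten. The estimate came out 0.4 kcal/mol too high, a miss smaller than the card's mean error of 1.5 kcal/mol. At the saddle point, C2-C5 measures 1.69 Å to 1.76 Å in eight of ten of the card's reactions, 1.73 Å by the card's estimate and 1.73 Å in the calculation; C7-O3 measures 2.18 Å to 2.29 Å in eight of ten of the card's reactions, 2.23 Å by the card's estimate and 2.23 Å in the calculation. By how far its bonds have changed, this is a central transition state.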